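Reading `CO[B:6](OC)[CH2:8]/[CH:9]=[CH:2]\C.FC[CH:1]=[O:3]>>CO[B:6](OC)[O:3][C@H:1](CF)[C@H:2](C)[CH:9]=[CH2:8]` from left to right, two bonds have to be made, C2-C1 and B6-O3, and one has to be broken, C8-B6. As drawn, from left to right, this step is an allylboration of an aldehyde. The boron partner carries three groups on B6: two methoxy groups and the methylene carbon C8. C8 is bonded to C9, and C9 is joined by a double bond to C2. C2 bears a hydrogen and a methyl group, and as drawn the methyl group and C8 stand on the same side of that double bond. The other partner is fluoroacetaldehyde. Its carbonyl carbon C1 bears a hydrogen and a fluoromethyl group, and O3 is its carbonyl oxygen. Carbon C2 of the alkene is thus the atom that bonds to the carbonyl carbon, and the carbonyl oxygen is the atom that bonds to boron. Three further bonds change their order: C2-C9 drops to a single bond, O3-C1 drops to a single bond, and C9-C8 rises to a double bond. In the calculation, the reacting atoms B6, O3, C1, C2, C9 and C8 form a ring of six atoms at the transition state, and its shape is a boat. The product is an open chain with a new carbon-carbon bond between C1 and C2. B6 now bears three oxygen atoms and no carbon, and O3 links it to C1. The alkene now lies at the end of the chain, with C8 as a terminal methylene on C9. C1 and C2 are both new stereocentres, each drawn with a defined configuration. Both barriers are electronic energies in the gas phase, counted from the separated molecules, on geometries from B3LYP-D3(BJ)/def2-SVP. The barrier of this step: 8.8 kcal/mol at M06-2X/def2-TZVP; 11.6 kcal/mol at ωB97M-V/def2-TZVP; the move, +2.8 kcal/mol. The class's own record, 70 steps computed alike: a median move of +2.2 kcal/mol, eight of ten from +1.6 kcal/mol to +2.9 kcal/mol: this step lies inside that span. A next step of this class computed alike: its barrier at M06-2X/def2-TZVP plus the class's median, give or take 0.7 kcal/mol, is what to expect at ωB97M-V/def2-TZVP: it held in eight of ten or more of these steps. This step's own sum, 11.0 kcal/mol, misses its barrier at ωB97M-V/def2-TZVP by 0.6 kcal/mol: within the allowance; without the median added the miss is 2.8 kcal/mol; this step is one of the 70 steps counted.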